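On seeing `C#[C:9][NH:6][CH:1]=[O:2]>>[H]/[N:6]=[CH:1]/[O:2][C:9]#C`, the forecaster thought of a shift of the alkynyl group across an amide, from nitrogen to oxygen. The drawing itself settles the bookkeeping. On the left, C9 is the alkyne carbon joined to N6, N6 carries its hydrogen and is joined to C1, and C1 is the formyl carbon with its double bond to O2. On the right, C9 is joined to O2, and N6 and C1 are joined by a double bond. So C9-O2 forms and N6-C9 breaks, while N6-C1 rises to a double bond and C1-O2 drops to a single bond. The triple bond stands as drawn on both sides.

The forecaster pictured a four-membered cyclic arrangement of N6, C1, O2 and C9, with C9 bridging nitrogen and oxygen. It judged that a shift of a carbon group through so tight a ring should be electronically poorly allowed. The forecaster reasoned that the alkynyl carbon should migrate somewhat better than an alkyl carbon, since its compact orbital could overlap with both termini at once. It also expected the loss of amide character on the way up to cost energy. From these points the forecaster inferred a figure for the barrier. The forecaster expected both partial bonds to be stretched to similar degrees in so tight a ring, and it pictured the transition state as central. It expected each of the two bonds at C9 to be longer than a normal single bond yet shorter than a nonbonded contact, with the forming C9-O2 the longer of the two.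

Turning to the structures that the calculation supplies, the bond that must break comes in at an N6-C9 distance of 1.35 Å at the reactant end of the path. At the saddle point the optimised structure has an N6-C9 distance of 1.72 Å at the transition state. The forecast of 1.85 Å for N6-C9 is 0.13 Å longer than the calculated value and counts as a hit. The bond that must form is approached from the other side of the step, where the product shows a C9-O2 distance of 1.31 Å at the product end of the path. The ring of four atoms at the saddle point holds it at a C9-O2 distance of 1.48 Å at the transition state. For this forming bond, the forecast of 1.95 Å for C9-O2 is 0.47 Å longer than the calculated value. The guess that C9-O2 would be the longer of the two partial bonds does not hold: it is the shorter.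

The energy of that ring of four atoms is the next question. What follows is electronic energy at M06-2X/def2-TZVP on geometries from B3LYP-D3(BJ)/def2-SVP in the gas phase wherever nothing else is named, with each barrier counted from the minimum at the reactant end of the path. The climb to the saddle point comes out as a barrier of 68.2 kcal/mol in electronic energy above the minimum at the reactant end of the path at M06-2X/def2-TZVP//B3LYP-D3(BJ)/def2-SVP in the gas phase. The blind forecast of 45.0 kcal/mol for the barrier in electronic energy above the minimum at the reactant end of the path at M06-2X/def2-TZVP//B3LYP-D3(BJ)/def2-SVP in the gas phase lies 23.2 kcal/mol under the calculated value. The step as a whole carries a 22.1 kcal/mol reaction energy in electronic energy between the minima at the two ends of the path at M06-2X/def2-TZVP//B3LYP-D3(BJ)/def2-SVP in the gas phase.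

How far have the bonds come at the saddle point? By bond order is meant the Wiberg bond order in the IAO basis, by charge the IAO charge, at B3LYP-D3(BJ)/def2-SVP. The two bonds at C9 show a C9-O2 bond order of 0.80 at the transition state and an N6-C9 bond order of 0.58. Within the formyl unit the calculation has an N6-C1 bond order of 1.63 and a C1-O2 bond order of 1.21. Charges add a further view of the atoms in the ring. The oxygen end shows a charge of -0.41 e on O2 at the reactant end of the path, then a charge of -0.29 e on O2 at the transition state. The migrating carbon shows a charge of 0.06 e on C9 at the reactant end of the path, then a charge of 0.14 e on C9 at the transition state. The nitrogen end shows a charge of -0.30 e on N6 at the reactant end of the path, then a charge of -0.33 e on N6 at the transition state. C9-O2 stands at 72% of its change in bond order, and N6-C9 stands at 50% of its change in bond order. The two forming and breaking bonds have made 61% of their change in bond order on average. At the transition state, N6-C9 is less advanced than C9-O2, and along the path the bonds change in one stage. As for the look of the saddle point, the blind forecast that the transition state would be central does not hold: this is a late transition state.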